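On seeing `CN(C)C(=O)[C:9]1=[C:4](C)[N:10](C)[C:3](=[O:2])[C:6]1=[O:1]>>CN(C)C(=O)[C:9](/[C:4](C)=[N:10]/C)=[C:6]=[O:1].[C-:3]#[O+:2]`, the forecaster thought of a ring that would give up one carbonyl carbon. The step drawn here, read from left to right, is a loss of carbon monoxide from a pyrrole-2,3-dione to an imidoylketene.

The reactant has a five-membered ring. Its atoms run N10, C3, C6, C9, C4 and back to N10. C3 carries O2 and C6 carries O1, while the dimethylamide group stands on C9 and a methyl group stands on C4. The two bonds that break are the two ring bonds of C3, N10-C3 and C3-C6, and C3 leaves with O2 as carbon monoxide. The four remaining ring atoms open into a chain. N10-C4 rises to a double bond, C6-C9 rises to a double bond, C3-O2 rises to a triple bond, and C9-C4 drops to a single bond.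

The forecaster reasoned that C3-C6 would be weak because the two carbonyl groups on it would repel each other. It reasoned that N10-C3 would resist as an amide bond reinforced by the nitrogen lone pair. The forecaster expected C3-C6 to stretch strongly at the transition state and N10-C3 to stretch only modestly. The forecaster argued that the loss of an amide bond and a ketene of high energy would push the barrier up. It reasoned that the weak bond between the carbonyls and the conjugation of the open chain should moderate the barrier. The forecaster concluded that the transition state should be central because one side would be partly broken and the other barely, in a moderately endothermic step.

Now the path itself. The path runs in one stage, and its saddle point has a single imaginary frequency of 201i cm-1. Of the stretching of the two breaking bonds in the imaginary mode, N10-C3 makes up 42%.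

The ring bond to nitrogen shows an N10-C3 distance of 1.40 Å at the reactant end of the path and then an N10-C3 distance of 2.12 Å at the transition state. The forecast of 1.62 Å for N10-C3 came out 0.50 Å too short.

The ring bond between the carbonyl carbons shows a C3-C6 distance of 1.56 Å at the reactant end of the path and then a C3-C6 distance of 2.38 Å at the transition state. The forecast of 2.05 Å for C3-C6 came out 0.33 Å too short.

How far have the bonds come at that point? Here the charges are IAO charges and the bond orders are of Wiberg's kind, in the IAO basis. The bond order of N10-C3 at the transition state, 0.30, is larger than that of C3-C6, 0.18. On the ketene side the saddle point has a C6-C9 bond order of 1.50 at the transition state beside a C6-O1 bond order of 2.01. On the imine side it has an N10-C4 bond order of 1.74 beside a C9-C4 bond order of 1.08. The departing unit has a C3-O2 bond order of 2.33. The departing carbon carries 0.38 e on C3 at the reactant end of the path and then 0.15 e on C3 at the transition state. N10-C3 has made 74% of its change in bond order, and C3-C6 has made 79% of its change in bond order. On average the two breaking bonds stand at 77% of their change in bond order, and the calculation adds a synchronicity of 0.97 at the transition state. The blind forecast that the transition state would be central does not hold: this is a late transition state.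

That leaves the energy. Unless something else is named, an energy here is an enthalpy at B3LYP-D3(BJ)/def2-SVP in the gas phase, and a barrier is counted from the reactant at its lowest located minimum. The whole step comes with a reaction energy in enthalpy between the separate, relaxed molecules of the two sides at B3LYP-D3(BJ)/def2-SVP in the gas phase that comes to 42.5 kcal/mol. For a weakly polar medium, going from the gas phase to the SMD (solvation model based on density) continuum model of toluene at B3LYP-D3(BJ)/def2-SVP, in electronic energy, raises the barrier, counted from the reactant at its lowest located minimum, by 4.3 kcal/mol. For a strongly polar one, going from the gas phase to the SMD (solvation model based on density) continuum model of acetonitrile at B3LYP-D3(BJ)/def2-SVP, in electronic energy, raises the barrier, counted from the reactant at its lowest located minimum, by 6.9 kcal/mol. A second functional gives a 46.0 kcal/mol barrier in enthalpy above the reactant at its lowest located minimum at M06-2X/6-31G(d)//B3LYP-D3(BJ)/def2-SVP in the gas phase. Next comes a 50.3 kcal/mol barrier in enthalpy above the reactant at its lowest located minimum at PBE0-D3(BJ)/def2-TZVP//B3LYP-D3(BJ)/def2-SVP in the gas phase. Then there is a 53.7 kcal/mol barrier in enthalpy above the reactant at its lowest located minimum at ωB97X-D/def2-SVP//B3LYP-D3(BJ)/def2-SVP in the gas phase. The reference figure is a 47.2 kcal/mol barrier in enthalpy above the reactant at its lowest located minimum at B3LYP-D3(BJ)/def2-SVP in the gas phase. The blind forecast of 33.0 kcal/mol for the barrier in enthalpy above the reactant at its lowest located minimum at B3LYP-D3(BJ)/def2-SVP in the gas phase came out 14.2 kcal/mol too low. This step's reaction energy is better taken from ωB97M-V/def2-TZVP, which on the same geometries gives +32.3 kcal/mol in enthalpy. For steps of this kind ωB97M-V/def2-TZVP puts the barrier about 6 kcal/mol lower than PBE0-D3(BJ)/def2-TZVP does.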